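In the drawn reaction `O=[c:2]1[o:6][n:7][c:4]([CH3:1])[o:5]1>>[CH3:1][N:7]=[C:4]=[O:5].O=[C:2]=[O:6]`, a methyl group, C1, is bonded to the ring carbon C4, and an exocyclic carbonyl oxygen is bonded to the ring carbon C2. The step drawn here, read from left to right, is a loss of carbon dioxide from a dioxazolone to an isocyanate (the Lossen type). The ring of the reactant has five members, in the sequence C2, O6, N7, C4, O5. C4 stands between N7 and O5, and its link to N7 is the one carbon-nitrogen double bond of the ring. C2 stands between the two ring oxygens, O5 and O6, and its exocyclic oxygen bears no label. N7 carries no substituent: its only neighbours are O6 and C4. The ring therefore holds a nitrogen-oxygen single bond, N7-O6, with the methyl-bearing carbon on one side of the nitrogen and the carbonyl carbon on the far side of the oxygen. The three hydrogens on C1 stay on C1.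

Three bonds break in this step. N7-O6 breaks, and the ring opens between nitrogen and oxygen. C2-O5 breaks, and this separates C2, with O6 and the exocyclic oxygen, from the atoms C4, O5 and N7. C1-C4 breaks, and in the same step the new bond C1-N7 forms, so C1 exchanges C4 for N7 as its neighbouring heavy atom. Neither product contains a ring. In the isocyanate `[CH3:1][N:7]=[C:4]=[O:5]`, C4-O5 rises to a double bond, and C4 now bears only N7 and O5. In carbon dioxide `O=[C:2]=[O:6]`, O6-C2 rises to a double bond, and C2 now bears two oxygens and nothing else.

Counted from the reactant at its lowest located minimum; in this class one molecule passes through the saddle point; all at B3LYP-D3(BJ)/def2-SVP, geometries and harmonic frequencies too, as an ideal gas at 298.15 K and 1 atm. The Gibbs free energy of activation is the electronic barrier plus the changes in zero-point energy and thermal enthalpy, plus the entropy term, which is minus the temperature times the change in entropy. A correction of -4.2 kcal/mol leads from 40.4 kcal/mol in electronic energy to 36.2 kcal/mol in free energy. By itself the entropy term is -1.6 kcal/mol: on one molecule's way to the saddle point, translation and nearly all rotation stay as they were. Over 233 counted reactions of the class: a median of -4.2 kcal/mol, -4.8 kcal/mol to -3.7 kcal/mol for four in five; here it lies inside that range. For a further reaction of the class: its electronic barrier less 4.2 kcal/mol, margin 0.6 kcal/mol: enough in at least four of five counted reactions. Here: 40.4 kcal/mol less 4.2 kcal/mol leaves 36.2 kcal/mol, against 36.2 kcal/mol computed: 0.0 kcal/mol apart, inside the margin.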